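What I look at in the drawing is the groups on the alkene: `O(C)C(=O)/[CH:1]=[CH:7]/c1ccc2NC(C(c2c1)=O)=O.C1[CH:6]=[CH:9][CH:3]=[CH:5]1.c1(C(F)(F)F)cc(NC(=S)NC2CCCCC2)cc(c1)C(F)(F)F>>O=C1c2cc([C@@H:7]3[C@@H:1](C(OC)=O)[C@@H:6]4[CH:9]=[CH:3][C@H:5]3C4)ccc2NC1=O.C(F)(F)(c1cc(cc(c1)NC(=S)NC1CCCCC1)C(F)(F)F)F`. C1 carries the methyl ester group and C7 carries the aromatic ring system. That ring system is a benzene ring fused to a five-membered ring holding two carbonyl groups side by side and a nitrogen. Each of C1 and C7 also has one hydrogen. On the other partner, C5 and C6 are the outer carbons of the diene, each bonded to the unlabelled ring methylene, and C3 and C9 are the inner pair. The aryl cyclohexyl thiourea, with its two trifluoromethyl groups, stands on both sides of the arrow, drawn the same. The drawing shows a Diels-Alder reaction of an unsaturated carbonyl compound with a thiourea beside it. Behind both energies and geometries stands a neural network potential named OrbMol v2. The potential mimics ωB97M-V with def2-TZVPD. A small network taught on related steps at the potential's target DFT level corrected both geometries and energies.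

Which bonds have to change? C7-C5 and C1-C6 are new in the product. C1-C7 becomes a single bond, as do C5-C3 and C9-C6, while C3-C9 becomes double. With an ester on one alkene carbon and an aryl ring on the other, do the new bonds look alike at the saddle point, or is one of them tighter? C7-C5 in the transition structure, 2.15 Å, is shorter than C1-C6, 2.28 Å. For scale, the product has a C7-C5 distance of 1.57 Å at the product end and C1-C6 measuring 1.56 Å at the product end.

How do the old and new bonds share out at the saddle point? For these figures, bond orders are Wiberg values, computed with GFN2-xTB. The new bonds carry a C7-C5 bond order of 0.34 in the transition state and a C1-C6 bond order of 0.27. The old alkene bond shows a C1-C7 bond order of 1.40. Around the diene I read a C5-C3 bond order of 1.44, a C3-C9 bond order of 1.40 and a C9-C6 bond order of 1.48.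

Now the cost: how high is this step, and where does it finish? For the energies, gas-phase electronic energy is meant, counted from the minimum at the start of the path; at the start of the path the molecules lie together as a single complex. The step has a 17.1 kcal/mol barrier. The product side comes with an energy of reaction of -23.6 kcal/mol, between the two end minima, with the products still together as one complex. The start is one located arrangement of the partners, in one conformer, which need not be the lowest. Not drawn is a hydrogen bond at the saddle point and at the end, from a hydrogen on nitrogen of the aryl cyclohexyl thiourea to a carbonyl oxygen (two bonds from C1). The carbonyl group on the alkene lies away from the diene (exo), and the other approach is not told here.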